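Which bonds have to be made and broken in `C[N:3]1[C:9](=[O:2])[C:4](=O)[CH:5]=[C:8]1C1CCC1>>C/[N:3]=[C:8](\C1CCC1)[CH:5]=[C:4]=O.[C-:9]#[O+:2]`?

The step drawn here, read from left to right, is a loss of carbon monoxide from a pyrrole-2,3-dione to an imidoylketene.

Two bonds break, N3-C9 and C9-C4, and both of them end at C9. None forms between atoms that stand apart in the reactant, and four further bonds change order. To see where all of these lie, take the reactant `C[N:3]1[C:9](=[O:2])[C:4](=O)[CH:5]=[C:8]1C1CCC1` atom by atom. It is a five-membered ring of N3, C9, C4, C5 and C8. N3 is the ring nitrogen and bears a methyl group outside the ring. C9 is a carbonyl carbon, doubly bonded to O2 and joined in the ring to N3 and C4. C4, next to it, is a second carbonyl carbon, with an oxygen that carries no label. C5 bears one hydrogen and is doubly bonded to C8. C8 bears a cyclobutyl group, a four-membered ring of carbon atoms, and closes the five-membered ring through its bond to N3. The cyclobutyl ring and the methyl group stand as drawn on both sides of the arrow.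

Once N3-C9 and C9-C4 are broken, C9 and O2 leave the ring as one unit, and an open chain of N3, C8, C5 and C4 remains. In this chain, `C/[N:3]=[C:8](/[CH:5]=[C:4]=O)C1CCC1`, N3-C8 rises to a double bond: N3 is now an imine nitrogen with its methyl group, and C8 an imine carbon with its cyclobutyl group. C5-C8 drops to a single bond and C4-C5 rises to a double bond: C5 keeps its hydrogen, and C4, doubly bonded to C5 and to its oxygen, is the ketene carbon. C9-O2 rises to a triple bond in the separate molecule `[C-:9]#[O+:2]`, drawn with a formal negative charge on C9 and a formal positive charge on O2.

In this class one molecule passes through the saddle point; level, geometries and harmonic frequencies: B3LYP-D3(BJ)/def2-SVP, gas phase; both barriers count from the reactant at its lowest located minimum. Vibrations keep half a quantum each even at absolute zero: the zero-point energy; its change on the way to the saddle point goes into the barrier. In electronic energy 47.2 kcal/mol, with zero-point energy 43.6 kcal/mol: this reaction's correction comes to -3.6 kcal/mol. Four in five of 176 counted reactions of the class show a correction from -3.7 kcal/mol to -3.2 kcal/mol, median -3.5 kcal/mol. Among these reactions a correction of -3.5 kcal/mol brought the electronic barrier to the one with zero-point energy, within a margin of 0.3 kcal/mol, in at least four cases in five. Here: 47.2 kcal/mol less 3.5 kcal/mol leaves 43.7 kcal/mol, against 43.6 kcal/mol computed: 0.1 kcal/mol apart, inside the margin.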